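I start with the ring of atoms in which the bonds change, and I read it off the drawing: `C1CC1[N+:9](=[CH2:7])[O-:2].C[C:8](C=O)=[CH2:3]>>C[C@@:8]1(C=O)[CH2:7][N:9](C2CC2)[O:2][CH2:3]1`. At the saddle point the reacting atoms form a ring of five atoms: C7, N9, O2, C3 and C8. As drawn, from left to right, this step is a 1,3-dipolar cycloaddition of a nitrone to an alkene. Now the atoms one by one. C7 is the methylene carbon on N9, and N9 also carries O2 and the cyclopropyl group. C8 carries a methyl group and the formyl group, and C3 is its methylene end. Two bonds form: C7-C8 and O2-C3. C7-N9 drops to a single bond. C8-C3 drops to a single bond. The drawn product has a five-membered ring.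

The saddle point and the minima on both sides were optimised at B3LYP-D3(BJ)/def2-SVP in the gas phase, and the saddle point is endo, with the formyl group s-trans to the reacting C8-C3 double bond. Every other level here is a single point on those geometries. I have three questions. How high is the barrier at the geometry's own level? What do the other levels give? How far does each one stand from the reference?

Unless something else is named, an energy here is an electronic energy at B3LYP-D3(BJ)/def2-SVP in the gas phase and a barrier is counted from the separated molecules. I take the geometry's own level now. For this saddle point the calculation gives a barrier of 6.6 kcal/mol above the separated molecules, in electronic energy at B3LYP-D3(BJ)/def2-SVP in the gas phase. Between the two sides I have a reaction energy of -24.4 kcal/mol between the separate, relaxed molecules of the two sides, in electronic energy at B3LYP-D3(BJ)/def2-SVP in the gas phase.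

Next I keep the basis set and leave out the dispersion term: B3LYP/def2-SVP. This single point yields a barrier of 14.9 kcal/mol above the separated molecules, in electronic energy at B3LYP/def2-SVP//B3LYP-D3(BJ)/def2-SVP in the gas phase. For the two sides it brings a reaction energy of -17.2 kcal/mol between the separate, relaxed molecules of the two sides, in electronic energy at B3LYP/def2-SVP//B3LYP-D3(BJ)/def2-SVP in the gas phase. At B3LYP-D3(BJ)/def2-SVP, in electronic energy, the D3(BJ) dispersion term lowers the barrier, counted from the separated molecules, by 8.3 kcal/mol.

Now I turn to a level whose name and basis set both differ: PBE0-D3(BJ)/def2-TZVP. Its single point yields a barrier of 8.2 kcal/mol above the separated molecules, in electronic energy at PBE0-D3(BJ)/def2-TZVP//B3LYP-D3(BJ)/def2-SVP in the gas phase. For the two sides it brings a reaction energy of -27.3 kcal/mol between the separate, relaxed molecules of the two sides, in electronic energy at PBE0-D3(BJ)/def2-TZVP//B3LYP-D3(BJ)/def2-SVP in the gas phase. With B3LYP-D3(BJ)/def2-SVP as the reference, PBE0-D3(BJ)/def2-TZVP//B3LYP-D3(BJ)/def2-SVP gives a barrier, counted from the separated molecules, that is 1.6 kcal/mol higher, in electronic energy in the gas phase.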